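`C[S:6][O:9][C@H:5](C)[C:1]#[C:7]c1ccccc1`

C7-S6 has to be made and C5-O9 has to be broken to get from the left side to the right side of `C[S:6][O:9][C@H:5](C)[C:1]#[C:7]c1ccccc1>>C[S@@:6](=[O:9])[C:7](c1ccccc1)=[C:1]=[CH:5]C`. As drawn, from left to right, this step is a [2,3]-sigmatropic rearrangement of a propargylic sulfenate to an allenyl sulfoxide. On the left stands the sulfenate. A methyl group sits on S6, S6 is joined to O9, and O9 is joined to C5. C5 carries a methyl group and one hydrogen and is drawn as a stereocentre. It is also bonded to C1, and C1 is one end of a triple bond whose other end, C7, bears a phenyl ring. S6, O9, C5, C1 and C7 make an open chain of five atoms, and the new bond ties its two ends to each other. On the right stands the allenyl sulfoxide, with S6 drawn as the stereocentre and holding its methyl group, O9 and C7. O9-S6 rises to a double bond. C1-C5 rises to a double bond as well. C7-C1 is drawn as a double bond on this side, where the left side has a triple bond. C1 is the middle carbon of the allene. C7, at one end of the allene, carries the phenyl ring and S6, and C5 stands at the other end. The comparison is of electronic energies in the gas phase; a reaction energy is the difference between the reactant and the product, each at its lowest located minimum; both levels are run on one set of geometries, from B3LYP-D3(BJ)/def2-SVP. From M06-2X/def2-TZVP to ωB97M-V/def2-TZVP this step's reaction energy goes from 1.9 kcal/mol to -1.2 kcal/mol: a shift of -3.1 kcal/mol; so the reaction energy changes sign with the level. For this class (138 counted steps), the shift has a median of -2.6 kcal/mol, eight of ten from -3.4 kcal/mol to -1.9 kcal/mol; not among those counted, this step lies inside that span. Given a further step of the class, the reaction energy at ωB97M-V/def2-TZVP is estimated as the one at M06-2X/def2-TZVP less 2.6 kcal/mol; 0.8 kcal/mol is the margin, as far as that span reaches from the median; that margin is on the change of level alone. For this step the rule yields 1.9 kcal/mol less 2.6 kcal/mol, that is -0.7 kcal/mol, where ωB97M-V/def2-TZVP gives -1.2 kcal/mol, 0.5 kcal/mol away, inside the margin; the rule aside, 3.1 kcal/mol separates the value at M06-2X/def2-TZVP from the value at ωB97M-V/def2-TZVP.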